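Which bonds are made and which are lost in the step `O=c1o[cH:1][cH:6][cH:8][cH:2]1.COC(=O)[C:5](NC(C)=O)=[CH2:3]>>COC(=O)[C@:5]1(NC(C)=O)[C@H:1]2OC(=O)[C@H:2]([CH:8]=[CH:6]2)[CH2:3]1`, and what sits at the atoms that react? Two bonds have to be made, C2-C3 and C1-C5, and none of the drawn connections between atoms is broken. As drawn, from left to right, this step is a Diels-Alder reaction of a 2-pyrone with an alkene. The left side holds two molecules. The pyrone is a six-membered ring of five carbons and one ring oxygen, with a carbonyl group on a carbon next to that oxygen. C1 is the ring carbon bonded to the ring oxygen, and C2 is the ring carbon bonded to the carbonyl carbon; each carries one hydrogen. C6 and C8 lie between them, with one hydrogen each, and the ring is drawn with its double bonds at C6-C1 and C2-C8. The alkene has its double bond at C3-C5. C3 is a methylene end. C5 carries the acetamido group through its nitrogen and the methyl ester group through its carbonyl carbon. The right side holds one molecule, a bicyclic lactone in which two bridgehead carbons are linked by three bridges of two atoms each. The bridgeheads are C1 and C2. One bridge is the ring oxygen with the carbonyl carbon, one is C6 with C8, and one is C5 with C3, where C5 is bonded to C1 and C3 to C2. C6-C1 and C2-C8 drop to single bonds, C8-C6 rises to a double bond, and C3-C5 drops to a single bond. C5 is bonded to C1, C3, the nitrogen and the ester carbon, and it bears no hydrogen. C5, C1 and C2 are drawn as stereocentres. By reaction energy is meant the difference between the separate, relaxed molecules of the two sides; the two levels differ in how the energy is computed, not in the structures: the geometries are those of B3LYP-D3(BJ)/def2-SVP; the energies are electronic, in the gas phase. This step's reaction energy reads -21.0 kcal/mol at M06-2X/def2-TZVP and -26.0 kcal/mol at ωB97M-V/def2-TZVP: a shift of -5.0 kcal/mol. Within the class, over 317 counted steps, the median shift is -4.1 kcal/mol, with eight of ten between -4.7 kcal/mol and -3.5 kcal/mol; this step is among those counted and lies under that span. For a further step in this class, take 4.1 kcal/mol off its reaction energy at M06-2X/def2-TZVP to estimate the one at ωB97M-V/def2-TZVP, give or take 0.6 kcal/mol, as far as that span reaches from the median; it is the shift's spread that the margin measures: how near either level comes to the true value is another matter. For this step the rule yields -21.0 kcal/mol less 4.1 kcal/mol, that is -25.1 kcal/mol; at ωB97M-V/def2-TZVP the calculation gives -26.0 kcal/mol; the difference, 0.9 kcal/mol, is outside the margin.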